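`O=[C:3]1[C@@H:9]2C[C@H](c3cccc(Cl)c3)[C@@H:8]([CH:5]=[CH:4]2)[O:7]1`

The carbonyl carbon C3 carries a doubly bonded oxygen and sits between the ring oxygen O7 and the bridgehead carbon C9. O7 is bonded on its other side to the second bridgehead, C8. The two bridgeheads are linked by the alkene carbons, with C5 on C8 and C4 on C9. They are also linked by a saturated path: a methylene stands on C9, and a carbon bearing the chlorophenyl group stands on C8. The step is drawn as `O=[C:3]1[C@@H:9]2C[C@H](c3cccc(Cl)c3)[C@@H:8]([CH:5]=[CH:4]2)[O:7]1>>O=[C:3]=[O:7].Clc1cccc([C@H]2C[CH:9]=[CH:4][CH:5]=[CH:8]2)c1`.

The step drawn here, read from left to right, is a retro-Diels-Alder loss of carbon dioxide from the bicyclic adduct of a 2-pyrone and an alkene.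

Which bonds have to change? Two bonds break, C9-C3 and C8-O7. O7-C3 rises to a double bond, and so do C9-C4 and C5-C8, while C4-C5 drops to a single bond.

What would one expect before any energy is known? The forecaster thought that an extrusion of this kind would need heating and would proceed cleanly. The forecaster argued that C3 should slide toward the linear arrangement of carbon dioxide as its bond to C9 stretched. The forecaster reasoned that the reaction energy should be negative because of the strong carbon-oxygen double bonds of carbon dioxide, the opened bicycle and the conjugated diene.

How high is the climb? Energies are given in electronic energy at ωB97M-V/def2-TZVP//B3LYP-D3(BJ)/def2-SVP in the gas phase, unless something else is named, and a barrier is counted from the reactant at its lowest located minimum. The calculation arrives at a barrier of 40.5 kcal/mol in electronic energy above the reactant at its lowest located minimum at ωB97M-V/def2-TZVP//B3LYP-D3(BJ)/def2-SVP in the gas phase. The blind forecast of 33.0 kcal/mol for the barrier in electronic energy above the reactant at its lowest located minimum at ωB97M-V/def2-TZVP//B3LYP-D3(BJ)/def2-SVP in the gas phase lies 7.5 kcal/mol under the calculated value.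

What happens to that figure when the kind of energy changes? Zero-point energy comes in first, with a barrier of 37.9 kcal/mol in electronic energy with zero-point energy above the reactant at its lowest located minimum at ωB97M-V/def2-TZVP//B3LYP-D3(BJ)/def2-SVP in the gas phase.

The enthalpy of activation is the heat that must be taken up at constant pressure in going from the reactant to the saddle point. Here the step has a barrier of 38.3 kcal/mol in enthalpy above the reactant at its lowest located minimum at ωB97M-V/def2-TZVP//B3LYP-D3(BJ)/def2-SVP in the gas phase.

Free energy is the next kind, and the harmonic treatment yields a barrier of 37.4 kcal/mol in free energy (harmonic, 1 atm) above the reactant at its lowest located minimum at ωB97M-V/def2-TZVP//B3LYP-D3(BJ)/def2-SVP in the gas phase. The treatment of the low modes comes next, with a barrier of 37.4 kcal/mol in free energy (low modes after Grimme, 1 atm) above the reactant at its lowest located minimum at ωB97M-V/def2-TZVP//B3LYP-D3(BJ)/def2-SVP in the gas phase. The standard state is the last thing to vary, and the two treatments then stand at a barrier of 37.4 kcal/mol in free energy (harmonic, 1 M) above the reactant at its lowest located minimum at ωB97M-V/def2-TZVP//B3LYP-D3(BJ)/def2-SVP in the gas phase and a barrier of 37.4 kcal/mol in free energy (low modes after Grimme, 1 M) above the reactant at its lowest located minimum at ωB97M-V/def2-TZVP//B3LYP-D3(BJ)/def2-SVP in the gas phase.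

What do other levels make of the same geometries? The barrier in electronic energy above the reactant at its lowest located minimum in the gas phase, always with the saddle point and the minima on both sides as optimised at B3LYP-D3(BJ)/def2-SVP, comes to 32.9 kcal/mol at B3LYP-D3(BJ)/def2-SVP, 41.3 kcal/mol at M06-2X/def2-TZVP, 38.2 kcal/mol at PBE0-D3(BJ)/def2-SVP, 38.4 kcal/mol at ωB97X-D/def2-TZVP and 40.5 kcal/mol at ωB97M-V/def2-TZVP. Set against the geometry's own level, the shifts are plain. Going from B3LYP-D3(BJ)/def2-SVP to PBE0-D3(BJ)/def2-SVP//B3LYP-D3(BJ)/def2-SVP, in electronic energy in the gas phase, raises the barrier, counted from the reactant at its lowest located minimum, by 5.3 kcal/mol. Likewise, going from B3LYP-D3(BJ)/def2-SVP to ωB97X-D/def2-TZVP//B3LYP-D3(BJ)/def2-SVP, in electronic energy in the gas phase, raises the barrier, counted from the reactant at its lowest located minimum, by 5.5 kcal/mol. For the remaining functional, going from B3LYP-D3(BJ)/def2-SVP to M06-2X/def2-TZVP//B3LYP-D3(BJ)/def2-SVP, in electronic energy in the gas phase, raises the barrier, counted from the reactant at its lowest located minimum, by 8.4 kcal/mol.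

Where does the step lead? The path ends with a -5.8 kcal/mol reaction energy in electronic energy between the minima at the two ends of the path at ωB97M-V/def2-TZVP//B3LYP-D3(BJ)/def2-SVP in the gas phase. The same ends show a -9.0 kcal/mol reaction energy in electronic energy between the minima at the two ends of the path at B3LYP-D3(BJ)/def2-SVP in the gas phase. Full separation brings a -2.0 kcal/mol reaction energy in electronic energy between the separate, relaxed molecules of the two sides at ωB97M-V/def2-TZVP//B3LYP-D3(BJ)/def2-SVP in the gas phase. The blind forecast of -15.0 kcal/mol for the reaction energy in electronic energy between the separate, relaxed molecules of the two sides at ωB97M-V/def2-TZVP//B3LYP-D3(BJ)/def2-SVP in the gas phase lies 13.0 kcal/mol under the calculated value.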